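`CC(=O)c1cc[c:7]([O:6]/[C:1](C(F)(F)F)=[N:4]/C)cc1`

C7-N4 has to form and C7-O6 has to break in this reaction: `CC(=O)c1cc[c:7]([O:6]/[C:1](C(F)(F)F)=[N:4]/C)cc1>>CC(=O)c1cc[c:7]([N:4](C)[C:1](C(F)(F)F)=[O:6])cc1`. The step drawn here, read from left to right, is a Chapman rearrangement.

Note to self: keep the atoms straight, starting on the left with `C/[N:4]=[C:1](/[O:6][c:7]1ccc(C(C)=O)cc1)C(F)(F)F`. C7 is a carbon of a six-membered benzene ring, and it carries O6. The ring has one other substituent, an acetyl group, on the carbon opposite C7. That group appears unchanged on both sides, and none of its bonds changes. O6 links C7 to C1, so it has two neighbours. C1 bears O6 by a single bond, N4 by a double bond, and a trifluoromethyl group. N4 bears C1 and a methyl group. Neither side carries a formal charge, and both structures contain the same atoms, so this is an isomerisation of one molecule, with no partner coming in.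

O6 and N4 both sit on C1, so C7 changes partner between two atoms that share the neighbour C1. In this step C7-O6 breaks and C7-N4 forms. O6-C1 rises to a double bond, and C1-N4 drops to a single bond. The trifluoromethyl group stays on C1 and the methyl group stays on N4.

The product is `CC(=O)c1cc[c:7]([N:4](C)[C:1](=[O:6])C(F)(F)F)cc1`, an amide. The benzene ring now bears nitrogen at C7, N4 has three neighbours, and O6 is the carbonyl oxygen on C1.

The geometries come from B3LYP-D3(BJ)/def2-SVP; the barriers, electronic energies in the gas phase, count from the reactant at its lowest located minimum. From B3LYP-D3(BJ)/def2-SVP to ωB97M-V/def2-TZVP this step's barrier goes from 41.8 kcal/mol to 41.0 kcal/mol: by -0.8 kcal/mol. Its class, 102 steps computed alike, has a median of +0.3 kcal/mol for that change, with eight of ten from -0.8 kcal/mol to +1.2 kcal/mol: this step lies at the lower edge of that span. Between B3LYP-D3(BJ)/def2-SVP and ωB97M-V/def2-TZVP the class's median move is small, +0.3 kcal/mol: on a next step of this class computed alike it is the allowance that counts: 1.1 kcal/mol around the barrier at B3LYP-D3(BJ)/def2-SVP with the median added, as in eight of ten or more of these steps. On this step itself 41.8 kcal/mol with the median added gives 42.1 kcal/mol, 1.1 kcal/mol from the 41.0 kcal/mol at ωB97M-V/def2-TZVP: within that allowance.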